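Which bonds have to be made and which broken, between which labelled atoms, can be read from the step as drawn: `C[C:2]#[N+:1][N-:5]/[CH:6]=[N:7]/c1ccc(C#N)cc1>>C[c:2]1[n:1][n:5][cH:6][n:7]1-c1ccc(C#N)cc1`. The step drawn here, read from left to right, is a ring closure of an N-imidoyl nitrile imine to a 4H-1,2,4-triazole. The reactant is an open chain. A methyl group stands on C2, and C2 is triply bonded to N1, which carries a formal positive charge. N1 is joined to N5, which carries a formal negative charge. N5 is singly bonded to C6, a carbon with one hydrogen, and C6 is doubly bonded to N7. N7 bears a phenyl ring with a cyano group in the para position. The product is an uncharged five-membered ring of three nitrogen atoms and two carbon atoms. One new bond appears, C2-N7, and it closes this ring. No link between two atoms is gone. As drawn, C2-N1 drops from a triple bond to a double bond, N5-C6 rises to a double bond, and C6-N7 drops to a single bond. At the new bond, C2 bears the methyl group and N7 the cyano-substituted phenyl ring, which makes N7 a ring nitrogen with three bonds to carbon. By reaction energy is meant the difference between the reactant and the product, each at its lowest located minimum; all energies are electronic energies in the gas phase; the geometries come from B3LYP-D3(BJ)/def2-SVP and stay the same at both levels. The reaction energy of this step is -49.2 kcal/mol at M06-2X/def2-TZVP, -53.2 kcal/mol at ωB97M-V/def2-TZVP; that is a shift of -4.0 kcal/mol. For this class (65 counted steps), the shift has a median of -3.8 kcal/mol, eight of ten from -4.2 kcal/mol to -3.1 kcal/mol; this step, not one of those counted, lies inside that span. With a further step of this class in hand, take 3.8 kcal/mol off the value at M06-2X/def2-TZVP, and the result estimates that step's reaction energy at ωB97M-V/def2-TZVP, allowing 0.7 kcal/mol (how far that span reaches from its median); the margin tells how well the one level can stand in for the other in this class, not how accurate either is. Worked on this step, -49.2 kcal/mol less 3.8 kcal/mol makes -53.0 kcal/mol; the calculation at ωB97M-V/def2-TZVP has -53.2 kcal/mol; the difference, 0.2 kcal/mol, is inside the margin; if the 3.8 kcal/mol is left out, the gap comes to 4.0 kcal/mol.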